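Groups at the reacting atoms first, straight off the drawing: `C[C:6]1=[CH:4][CH2:5][S:9](=O)(=O)[CH2:2][CH:1]=[CH:10]1>>C/[C:6]([CH:4]=[CH2:5])=[CH:10]/[CH:1]=[CH2:2].O=[S:9]=O`. S9 carries two doubly bonded oxygens, and its two other neighbours are the methylene carbons C5 and C2. Apart from sulfur and two hydrogens, each of these methylenes has one ring carbon as neighbour: C4 on C5, C1 on C2. C4 is double-bonded to C6, and C6 is the one ring carbon with a substituent, a methyl group. C1 is double-bonded to C10, which carries a hydrogen. C6 and C10 are joined by a single bond. Counting along the carbons of the ring, C6 stands two bonds from C5 and three bonds from C2, so the two sides of the sulfur differ as drawn: the methyl group is on the alkene next to C5, and the alkene next to C2 has hydrogens on both its carbons.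

Note for later: the reactant `CC1=CCS(=O)(=O)CC=C1` is a seven-membered ring of six carbons and one sulfur.

The step drawn here, read from left to right, is a cheletropic loss of sulfur dioxide from a 2,7-dihydrothiepine 1,1-dioxide to a hexa-1,3,5-triene whose middle double bond is cis along the chain.

Now the bookkeeping for the step. Two bonds break, C5-S9 and C2-S9, and both belong to the same sulfur. S9 leaves with its two oxygens still attached, as `O=S=O`. What remains is an open chain of six carbons in the order C5, C4, C6, C10, C1, C2, which is the triene `[CH2:2]=[CH:1]/[CH:10]=[C:6](/C)[CH:4]=[CH2:5]`, and it has no ring. The double bonds shift along that chain. C5-C4 rises to a double bond, C6-C10 rises to a double bond, and C1-C2 rises to a double bond. C4-C6 drops to a single bond, and C10-C1 drops to a single bond. So the two double bonds of the ring become three in the chain. C5 and C2, the methylene carbons that held the sulfur, end up as the two terminal methylene ends of the triene. The methyl group stays on C6, which is now a carbon of the central double bond, with C10 as its partner.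

How far a bond has come means the share that it has made of its change in Wiberg bond order between the path's two ends; energies are electronic, at B3LYP-D3(BJ)/def2-SVP, in the gas phase, counted from the minimum at the reactant end of the path.

The barrier comes to 21.3 kcal/mol, the reaction energy to +13.0 kcal/mol.

At the saddle point C5-S9 measures 2.50 Å (bond order 0.21) and C2-S9 measures 2.24 Å (bond order 0.35).

The 106 steps of its class, computed alike, have a median of 64% for how far the two breaking bonds have come at the saddle point, and eight of ten lie between 59% and 67%; here it is 64% on the mean: this step lies inside that span.

Of these steps the half with a reaction energy of +12.3 kcal/mol or under has its saddle points at a median of 63%, the other half at 65%: 2 points apart, the less uphill half the less far along, but step by step the tie is weak (a correlation of +0.47 between reaction energy and progress; under +0.50): in this class the two halves do not part clearly; this step is of the more uphill half.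

Over 167 classes computed alike the classes' saddle points lie at a median of 26% in the most downhill third of the classes, by their median reaction energies (-107.9 kcal/mol to -35.0 kcal/mol), of 39% in the middle third and of 51% in the third at the uphill end (-7.8 kcal/mol to +38.4 kcal/mol); this step's class, at +12.3 kcal/mol, stands in the last third; for related steps textbooks know this direction, the more downhill the earlier the saddle point, as the Hammond postulate.

In this step's class the bonds have come within 5 points of the class's median in eight of ten or more of the steps: so much to allow for on a next step of the class. With the geometries unchanged, a better level, ωB97M-V/def2-TZVP, gives this step a barrier of 38.4 kcal/mol and a reaction energy of +23.8 kcal/mol. At ωB97M-V/def2-TZVP the median reaction energy for this step's class would be about +22 kcal/mol in place of +12.3 kcal/mol.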